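`CC/[CH:9]=[N+:8](/C)[O-:6].CS[C:3]#[C:5]C>>CC[C@@H:9]1[N:8](C)[O:6][C:5](C)=[C:3]1SC`

`CC/[CH:9]=[N+:8](/C)[O-:6].C[C:5]#[C:3]C(F)(F)F>>CC[C@@H:9]1[N:8](C)[O:6][C:5](C)=[C:3]1C(F)(F)F`

The two reactions shown share their class: either one, taken from left to right as drawn, is a 1,3-dipolar cycloaddition of a nitrone to an alkyne.

The methylthio member and the trifluoromethyl member start from one and the same nitrone, with an ethyl group on C9 and a methyl group on N8, and in both the alkyne carries a methyl group on C5. The left-hand side of each holds two separate molecules: that nitrone, with its C9-N8 double bond, a positive charge on N8 and a negative charge on O6, and an alkyne with its triple bond between C3 and C5. The right-hand side of each holds one neutral molecule with a ring of five atoms: C9, N8, O6, C5 and C3. It has two new bonds that the left-hand side lacks, C9-C3 and O6-C5. C9-N8 drops to a single bond, C3-C5 is a double bond in the ring, and no pair of bonded atoms is parted altogether. The one group that changes sits on C3. In the methylthio member it is a methylthio group, joined to C3 through sulfur; in the trifluoromethyl member it is a trifluoromethyl group, joined to C3 through its carbon. On both sides of either reaction that group stands directly on C3, an atom whose bonds change.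

Reaction energies are ranked with their signs, the more negative being the lower, and not ranked at 1.0 kcal/mol or less apart; what is compared throughout is the electronic reaction energy in the gas phase; both reaction energies are defined alike: the difference between the separate, relaxed molecules of the two sides, with the left-hand side subtracted; reactants and products keep the structures optimised at B3LYP-D3(BJ)/def2-SVP, at whichever level their energy is computed.

The reaction energies at B3LYP-D3(BJ)/def2-SVP are -51.1 kcal/mol (the methylthio member) and -56.5 kcal/mol (the trifluoromethyl member); the two differ by 5.4 kcal/mol, with the trifluoromethyl member the lower.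

Taken at B3LYP-D3(BJ)/def2-TZVP, the reaction energy is -43.2 kcal/mol in the methylthio member's case and -47.5 kcal/mol in the trifluoromethyl member's: a difference of 4.3 kcal/mol, and the trifluoromethyl member lies lower.

Subtracting the methylthio member's reaction energy from the trifluoromethyl member's gives the energy of a formal exchange: the trifluoromethyl member's reaction forwards, the methylthio member's backwards.

The step from B3LYP-D3(BJ)/def2-SVP to B3LYP-D3(BJ)/def2-TZVP changes the reaction energy of the methylthio member by +7.9 kcal/mol and that of the trifluoromethyl member by +9.0 kcal/mol; that takes the difference from -5.4 kcal/mol to -4.3 kcal/mol: a change of 1.1 kcal/mol.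

Within the class (482 counted pairs from 461 reactions), a reaction energy shifts by 7.5 kcal/mol in the median, a difference by 0.6 kcal/mol (sizes only); eight in ten differences change by 1.1 kcal/mol at most; a lower member is named at B3LYP-D3(BJ)/def2-SVP in 315 pairs; at B3LYP-D3(BJ)/def2-TZVP that member stays lower in 285, gives way in none, and the call is too close in 30; the pairs counted for the class include this pair.

On a further pair from this class, the difference at B3LYP-D3(BJ)/def2-SVP is kept as the estimate at B3LYP-D3(BJ)/def2-TZVP, with 1.1 kcal/mol either way covering eight cases out of ten; of the 315 ranked pairs the ranking survives in 285; a difference changes by 0.6 kcal/mol in the median, a reaction energy on its own shifts by 7.5 kcal/mol: at least twice as much; the accuracy of either level is not what these counts test.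

This pair's own difference changes by 1.1 kcal/mol between the two settings, within the rule's 1.1 kcal/mol; and the trifluoromethyl member keeps the lower reaction energy from B3LYP-D3(BJ)/def2-SVP to B3LYP-D3(BJ)/def2-TZVP.

How often such an estimate holds was counted on some computed cases of the class; for further cases it may hold less often.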